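`C[S:6][O:4][C@@H:1](c1cccc(F)c1)[C:8]#[CH:2]`

In the reactant a methyl group sits on the sulfur S6, and S6 is bonded to the oxygen O4. O4 is bonded to C1, a carbon that bears one hydrogen, a phenyl ring with fluorine at its meta position, and the alkyne carbon C8. C8 is joined by a triple bond to C2, the terminal carbon of the alkyne, which bears one hydrogen. The reaction as drawn is `C[S:6][O:4][C@@H:1](c1cccc(F)c1)[C:8]#[CH:2]>>C[S@@:6]([CH:2]=[C:8]=[CH:1]c1cccc(F)c1)=[O:4]`. The step drawn here, read from left to right, is a [2,3]-sigmatropic rearrangement of a propargylic sulfenate to an allenyl sulfoxide. Five atoms take part in the bond changes: C1, O4, S6, C2 and C8. The methyl group stays on S6 and the fluorophenyl ring stays on C1 in both structures. One bond forms: C2-S6 joins the sulfur to the terminal alkyne carbon. One bond breaks: C1-O4 parts the oxygen from the carbon that bears the fluorophenyl ring. The other three bonds link the same pairs of atoms on both sides of the drawn reaction. C8-C1 rises to a double bond, O4-S6 rises to a double bond, and C2-C8, a triple bond in the reactant, is a double bond in the product. At the saddle point the reacting atoms form a ring of five atoms, running C1, C8, C2, S6, O4 and back to C1. New in the product is an allene, with C2, C8 and C1 joined by two double bonds; its C2 end now bears S6, and S6 bears the methyl group, C2 and a double bond to O4. The drawn stereocentre of the reactant is C1, and that of the product is S6. On geometries from B3LYP-D3(BJ)/def2-SVP throughout: electronic energies in the gas phase, with barriers from the reactant at its lowest located minimum. Between B3LYP-D3(BJ)/def2-SVP and B3LYP-D3(BJ)/def2-TZVP this step's barrier moves by -6.1 kcal/mol: from 18.4 kcal/mol to 12.3 kcal/mol. Of its class 42 steps are computed alike: for them that move has a median of -5.3 kcal/mol, and eight of ten lie between -6.0 kcal/mol and -4.3 kcal/mol: this step lies under the lower end of that span. In eight of ten or more of these steps the class's median, added to the barrier at B3LYP-D3(BJ)/def2-SVP, gave the barrier at B3LYP-D3(BJ)/def2-TZVP to within 1.0 kcal/mol: on a next step of the class computed alike allow for that much. This step's own sum, 13.1 kcal/mol, misses its barrier at B3LYP-D3(BJ)/def2-TZVP by 0.8 kcal/mol: within the allowance; the allowance is the longer of the span's two sides, so a step beyond the span's nearer end can still lie within the allowance; without the median added the miss is 6.1 kcal/mol; this step is itself among the 42 steps counted.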